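Here is today's step, and keep your eye on the labels: `C/[CH:7]=[CH:5]\C.FC(F)(F)[C:4](=[O:9])[O:1][OH:8]>>C[C@@H:7]1[C@H:5](C)[O:8]1.FC(F)(F)[C:4]([OH:9])=[O:1]`. Which bonds have to be made and which broken? C7-O8 and C5-O8 form, H8-O9 forms, and O8-H8 and O8-O1 break. Read that atom by atom. On the left, O8 is bonded to O1 and to H8, and O1 is bonded to C4, the carbon that carries the trifluoromethyl group and the oxygen O9. On the right, O8 has lost both of those partners and is bonded to C7 and C5. C7 and C5 stay joined to each other, so a ring of three atoms closes. What happens to the carbon-carbon double bond? C7-C5 drops to a single bond. And on the acid side? The former H8 is now bonded to O9, C4-O9 drops to a single bond, and O1-C4 rises to a double bond. As drawn, from left to right, this step is an epoxidation of an alkene by a peracid (the Prilezhaev reaction).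

So you have the bonds. What you do not have yet is any energy. How high is the barrier for this change, and how far does that number differ from one level to another? And what does the reaction energy read? Those are the open questions. Here the level is B3LYP-D3(BJ)/def2-SVP in the gas phase, energies are told in electronic energy and a barrier is measured from the separated molecules, save where something else is named. The saddle point and the minima on both sides were optimised at B3LYP-D3(BJ)/def2-SVP, and every other level you meet today is a single point on those geometries.

Begin with the level that found the structures. The pass between the two sides carries a barrier of 4.5 kcal/mol at B3LYP-D3(BJ)/def2-SVP in the gas phase, in electronic energy, above the separated molecules. Now for the single points, taken one functional after another and one basis set after another. The first of them gives you a barrier of 8.8 kcal/mol at B3LYP/def2-SVP//B3LYP-D3(BJ)/def2-SVP in the gas phase, in electronic energy, above the separated molecules. Next, a second basis set brings you a barrier of 5.1 kcal/mol at B3LYP-D3(BJ)/def2-TZVP//B3LYP-D3(BJ)/def2-SVP in the gas phase, in electronic energy, above the separated molecules. Then comes the last level, with a barrier of 15.5 kcal/mol at M06-2X/6-311+G(d,p)//B3LYP-D3(BJ)/def2-SVP in the gas phase, in electronic energy, above the separated molecules.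

Now the reaction energies, which belong to the two ends of the path. Starting again from the level of the structures, you get a -53.5 kcal/mol reaction energy at B3LYP-D3(BJ)/def2-SVP in the gas phase, in electronic energy, between the separate, relaxed molecules of the two sides. The first single point has a -53.5 kcal/mol reaction energy at B3LYP/def2-SVP//B3LYP-D3(BJ)/def2-SVP in the gas phase, in electronic energy, between the separate, relaxed molecules of the two sides. The second basis set brings a -51.0 kcal/mol reaction energy at B3LYP-D3(BJ)/def2-TZVP//B3LYP-D3(BJ)/def2-SVP in the gas phase, in electronic energy, between the separate, relaxed molecules of the two sides. The last level gives a -61.0 kcal/mol reaction energy at M06-2X/6-311+G(d,p)//B3LYP-D3(BJ)/def2-SVP in the gas phase, in electronic energy, between the separate, relaxed molecules of the two sides.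

Now set the barriers side by side. What does the dispersion term do? At B3LYP-D3(BJ)/def2-SVP, in electronic energy, the D3(BJ) dispersion term lowers the barrier, counted from the separated molecules, by 4.3 kcal/mol. And how far from the level of the structures do the two remaining single points stand? Take the second basis set: from B3LYP-D3(BJ)/def2-SVP to B3LYP-D3(BJ)/def2-TZVP//B3LYP-D3(BJ)/def2-SVP the barrier, counted from the separated molecules, moves by 0.6 kcal/mol: the two values count as about the same; both barriers are in electronic energy in the gas phase. And for the last level, from B3LYP-D3(BJ)/def2-SVP to M06-2X/6-311+G(d,p)//B3LYP-D3(BJ)/def2-SVP the barrier, counted from the separated molecules, rises by 11.0 kcal/mol; both barriers are in electronic energy in the gas phase.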